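`C=C[C:3](=O)[CH2:2][C:4](C#N)=[O:5]`

I start with what is drawn. C3 is a carbonyl carbon carrying a vinyl group. C2 is a methylene group that links C3 to C4. C4 is a second carbonyl carbon, with O5 as its oxygen and a cyano group at its side. In the product, C3 still holds its vinyl group and its own oxygen, but its other partner is now O5. C4 keeps the cyano group and ends in a methylene end. The whole change reads `C=C[C:3](=O)[CH2:2][C:4](C#N)=[O:5]>>C=C[C:3](=O)[O:5][C:4](C#N)=[CH2:2]`.

I list the bonds. C3-O5 forms. C3-C2 breaks. C4-C2 rises to a double bond. C4-O5 drops to a single bond. At the saddle point the reacting atoms form a ring of four atoms: C3, C2, C4 and O5.

This saddle point and the minima on both sides were optimised at B3LYP-D3(BJ)/def2-SVP. Every other level here is a single point on those geometries. So I have questions. How high is the barrier at the geometry's own level? What does each single point give? By how much, and in which direction, does each differ from the geometry's own level?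

I need a convention for the energies. Unless something else is named, an energy here is an electronic energy at B3LYP-D3(BJ)/def2-SVP in the gas phase, and a barrier is counted from the minimum at the reactant end of the path. I begin where the geometry was found. The calculation gives a barrier of 52.0 kcal/mol in electronic energy above the minimum at the reactant end of the path at B3LYP-D3(BJ)/def2-SVP in the gas phase. Next I set the dispersion term aside and keep the basis set. That single point gives a barrier of 52.4 kcal/mol in electronic energy above the minimum at the reactant end of the path at B3LYP/def2-SVP//B3LYP-D3(BJ)/def2-SVP in the gas phase. Two single points remain, each with another name and another basis set. The first of them brings a barrier of 55.6 kcal/mol in electronic energy above the minimum at the reactant end of the path at M06-2X/def2-TZVP//B3LYP-D3(BJ)/def2-SVP in the gas phase. The second brings a barrier of 54.6 kcal/mol in electronic energy above the minimum at the reactant end of the path at ωB97M-V/def2-TZVP//B3LYP-D3(BJ)/def2-SVP in the gas phase.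

Now the two ends of the path, the starting compound and the ester, in the same order of levels. I find a -1.0 kcal/mol reaction energy in electronic energy between the minima at the two ends of the path at B3LYP-D3(BJ)/def2-SVP in the gas phase. Then comes a -2.3 kcal/mol reaction energy in electronic energy between the minima at the two ends of the path at B3LYP/def2-SVP//B3LYP-D3(BJ)/def2-SVP in the gas phase. The third entry is a -2.7 kcal/mol reaction energy in electronic energy between the minima at the two ends of the path at M06-2X/def2-TZVP//B3LYP-D3(BJ)/def2-SVP in the gas phase. The fourth is a -0.2 kcal/mol reaction energy in electronic energy between the minima at the two ends of the path at ωB97M-V/def2-TZVP//B3LYP-D3(BJ)/def2-SVP in the gas phase.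

That leaves the shifts, taken against the geometry's own level. I take the dispersion term to begin with: at B3LYP-D3(BJ)/def2-SVP, in electronic energy, the D3(BJ) dispersion term moves the barrier, counted from the minimum at the reactant end of the path, by 0.4 kcal/mol, which counts as about the same. I move on to the next single point. There, in electronic energy in the gas phase, the change from B3LYP-D3(BJ)/def2-SVP to M06-2X/def2-TZVP//B3LYP-D3(BJ)/def2-SVP raises the barrier, counted from the minimum at the reactant end of the path, by 3.6 kcal/mol. One level is left. Finally, in electronic energy in the gas phase, the change from B3LYP-D3(BJ)/def2-SVP to ωB97M-V/def2-TZVP//B3LYP-D3(BJ)/def2-SVP raises the barrier, counted from the minimum at the reactant end of the path, by 2.6 kcal/mol.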